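Student: How close can somebody come to this fragmentation's transition state from the drawn structures alone?

Let us begin with what the forecaster could see, and what not. It had the reactant `C[C:4](=O)[CH2:2][C@H:6](O)[NH2:8]`, the two products `O[CH:6]=[CH2:2]` and `C[C:4](=O)[NH2:8]`, the bonds that change, the method and the medium. It had no energy, no length and no bond order from any calculation. The drawing itself says this much: N8 sits on C6, the carbon that also carries the hydroxyl group. C6 is joined to the methylene carbon C2, and C2 is joined to the carbonyl carbon C4. In the step, C4-N8 forms, C2-C4 breaks and C6-N8 breaks, while C6-C2 rises to a double bond. The reacting atoms C4, C2, C6 and N8 form a ring of four atoms at the transition state.

The forecaster reasoned that such a closed array of four centres would give poor orbital overlap, so the barrier should be large. It thought that two features would soften this. The hydroxyl oxygen on C6 was expected to support that carbon as enol character develops. The forecaster judged the carbonyl carbon open to the incoming nitrogen, so that the new bond could develop while C2-C4 stretches. It expected C2-C4 to be clearly extended at the saddle point, and it guessed that the forming C4-N8 contact would be the shorter of the two distances. The forecaster concluded that bond making and bond breaking would both be about midway, so the transition state should be central.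

Now to the optimised saddle point, bond by bond. The new bond to nitrogen appears as C4-N8 measuring 1.58 Å at the transition state. On that distance, the forecast of 1.85 Å for C4-N8 is 0.27 Å longer than the calculated value. The carbon-carbon bond that is given up starts as C2-C4 measuring 1.52 Å at the reactant end of the path, and the saddle point has C2-C4 measuring 1.80 Å at the transition state. The forecast of 2.10 Å for C2-C4 is 0.30 Å longer than the calculated value. The third bond of the set, between the nitrogen and its old carbon, comes out as C6-N8 measuring 2.03 Å.

How far has each bond come? A word on conventions is needed here: charges are IAO charges and bond orders are Wiberg bond orders in the IAO basis, at B3LYP-D3(BJ)/def2-SVP. In these terms, C4-N8 has made 64% of its change in bond order at the transition state, and C2-C4 has made 38% of its change in bond order. For the bond that releases the nitrogen, C6-N8 has made 63% of its change in bond order. Across the set, the three forming and breaking bonds have made 55% of their change in bond order on average. As to where the saddle point lies along the path, the blind forecast that the transition state would be central holds: the saddle point is central.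

That leaves the height of the climb. For the energies, what follows is electronic energy at M06-2X/def2-TZVP on geometries from B3LYP-D3(BJ)/def2-SVP in the gas phase wherever nothing else is named, with each barrier counted from the minimum at the reactant end of the path. The geometry method by itself yields a barrier of 61.0 kcal/mol in electronic energy above the minimum at the reactant end of the path at B3LYP-D3(BJ)/def2-SVP in the gas phase. A second functional on the same geometries returns a barrier of 64.7 kcal/mol in electronic energy above the minimum at the reactant end of the path at ωB97M-V/def2-TZVP//B3LYP-D3(BJ)/def2-SVP in the gas phase. The reference value of this answer is a barrier of 65.0 kcal/mol in electronic energy above the minimum at the reactant end of the path at M06-2X/def2-TZVP//B3LYP-D3(BJ)/def2-SVP in the gas phase. The blind forecast of 48.0 kcal/mol for the barrier in electronic energy above the minimum at the reactant end of the path at M06-2X/def2-TZVP//B3LYP-D3(BJ)/def2-SVP in the gas phase lies 17.0 kcal/mol under the calculated value.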